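`C[C:8](C)=[C:3]=O.CC(=O)[C:1]#[CH:4]`

The bonds that have to be made and broken lie among four atoms, C8, C3, C1 and C4, in `C[C:8](C)=[C:3]=O.CC(=O)[C:1]#[CH:4]>>CC(=O)[C:1]1=[CH:4][C:3](=O)[C:8]1(C)C`. The step drawn here, read from left to right, is a [2+2] cycloaddition of a ketene with an alkyne to a cyclobutenone.

The ketene is `C[C:8](C)=[C:3]=O`. C8 carries two methyl groups and is double-bonded to C3, and C3 is also double-bonded to the oxygen atom, with no other substituent. The alkyne is `CC(=O)[C:1]#[CH:4]`. Its triple bond runs between C1 and C4. C4 is the end of the alkyne and carries one hydrogen atom. C1 carries an acetyl group, attached through a carbonyl carbon with a methyl group of its own. No bond in that acetyl group changes in this step, and the carbon-oxygen double bond on C3 stays in place as well.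

Two bonds form. C8-C1 joins the methyl-bearing carbon of the ketene to the acetyl-bearing carbon of the alkyne, and C3-C4 joins the oxygen-bearing carbon of the ketene to the hydrogen-bearing carbon of the alkyne. C8-C3 drops to a single bond. C4-C1 is drawn as a triple bond in the alkyne and as a double bond in the product. The product `CC(=O)[C:1]1=[CH:4][C:3](=O)[C:8]1(C)C` has a new four-membered ring of C1, C4, C3 and C8, with the ketone at C3, the two methyl groups at C8, the acetyl group at C1 and the hydrogen at C4.

Counted from the separated molecules: electronic energies, gas phase, geometries from B3LYP-D3(BJ)/def2-SVP throughout. This step's barrier is 24.0 kcal/mol at M06-2X/def2-TZVP and 24.3 kcal/mol at ωB97M-V/def2-TZVP: it moves by +0.3 kcal/mol. Its class, 70 steps computed alike, has a median of -0.8 kcal/mol for that change, with eight of ten from -1.5 kcal/mol to +0.3 kcal/mol: this step lies at the upper edge of that span. The barrier at M06-2X/def2-TZVP with the class's median added came within 1.1 kcal/mol of the barrier at ωB97M-V/def2-TZVP in eight of ten or more of these steps: allow for as much on a next step of the class. For this step the sum is 23.2 kcal/mol and the barrier at ωB97M-V/def2-TZVP 24.3 kcal/mol: 1.1 kcal/mol apart, within the allowance; taken as it is, the barrier at M06-2X/def2-TZVP misses that at ωB97M-V/def2-TZVP by 0.3 kcal/mol; this step is itself among the 70 steps counted.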